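`CC(C)C[C:9](=[O:1])[CH:7]=[C:8]=[O:2].CO[C:4]#[CH:5]>>CO[c:4]1[o:1][c:9](CC(C)C)[cH:7][c:8](=[O:2])[cH:5]1`

`CC(C)C[C:9](=[O:1])[CH:7]=[C:8]=[O:2].C[C:4]#[CH:5]>>CC(C)C[c:9]1[o:1][c:4](C)[cH:5][c:8](=[O:2])[cH:7]1`

As drawn, from left to right, either reaction is a [4+2] cycloaddition of an alpha-oxoketene with an alkyne to a 4H-pyran-4-one.

A single group separates the two reactions: the methoxy member carries a methoxy group on the alkyne carbon C4, where the methyl member carries a methyl group. That group stands directly on an atom that gains a bond in the cycloaddition. Both members start from the same alpha-oxoketene, in which the ketone carbon C9, double-bonded to O1 and bearing an isobutyl chain, is joined through the methine carbon C7 to the ketene carbon C8, itself double-bonded to O2. The alkyne partner is methoxyacetylene in the methoxy member and propyne in the methyl member; its other end, C5, carries a hydrogen. No bond breaks as drawn. Two bonds form, O1-C4 and C8-C5, and a ring closes. O1-C9 drops to a single bond, C7-C8 drops to a single bond, C9-C7 rises to a double bond, and the triple bond C4-C5 becomes a double bond. The ring of each product has six atoms, one of them oxygen. The products are two pyranones with the isobutyl chain on C9 and a carbonyl group at C8: the methoxy member's has the methoxy group on C4, the methyl member's the methyl group.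

The zero of both barriers is the separated molecules; both kinds of energy are asked on one set of geometries, optimised at B3LYP-D3(BJ)/def2-SVP, with the harmonic frequencies from there; the barriers are told at B3LYP-D3(BJ)/def2-SVP, in the gas phase, all of them; at 1.0 kcal/mol or less a gap counts as too close to call; a zero-point-corrected energy holds the electronic energy and the zero-point energy of the harmonic vibrations.

The methoxy member comes to a barrier of 3.4 kcal/mol in electronic energy, the methyl member to one of 12.2 kcal/mol: the two lie 8.8 kcal/mol apart, and the methoxy member has the lower barrier.

The methoxy member's barrier stands at 4.5 kcal/mol and the methyl member's at 13.4 kcal/mol in the zero-point-corrected energy: the methoxy member has the lower one, by 8.9 kcal/mol.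

Between electronic energy and the zero-point-corrected energy the two barriers move by +1.1 kcal/mol (the methoxy member) and +1.2 kcal/mol (the methyl member); with its sign, as the methyl member's barrier less the methoxy member's, the gap reads +8.8 kcal/mol and then +8.9 kcal/mol: a move of 0.1 kcal/mol.

Over 299 counted pairs, made of 216 reactions of this class, the median size of a barrier's move is 1.0 kcal/mol, that of a gap's move 0.1 kcal/mol; 0.2 kcal/mol or less holds for eight of ten gaps; where the gap is called in electronic energy, in 196 pairs, the order holds in the zero-point-corrected energy in 194, turns in none and is too close to call in 2; this pair is among those counted.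

Turning to a further pair of the class, the gap in electronic energy stands for the gap in the zero-point-corrected energy, give or take 0.2 kcal/mol in eight cases of ten; against a gap's 0.1 kcal/mol, a barrier's own median move is 1.0 kcal/mol: twice as much or more; how true the harmonic treatment is lies outside these numbers.

With 0.1 kcal/mol, the move of this pair's gap lies within the 0.2 kcal/mol that eight of ten keep; and the order stands: the lower barrier is the methoxy member's in electronic energy and in the zero-point-corrected energy.

How often such an estimate holds was counted on some computed cases of the class; for further cases it may hold less often.

The electronic barriers are better taken from ωB97M-V/def2-TZVP, which on the same geometries gives 10.5 kcal/mol for the methoxy member and 20.1 kcal/mol for the methyl member.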